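`O=c1o[c:7](C(F)(F)F)[cH:1][cH:8][cH:9]1.OC[C:6]#[CH:3]`

In every member of this series the ring `O=c1[cH:9][cH:8][cH:1][c:7](C(F)(F)F)o1` meets a terminal alkyne, and the groups next to the reacting atoms can be read off the drawing. The ring carbon C7 carries the trifluoromethyl group and is bonded to the ring oxygen, while C9 stands next to the carbonyl carbon of the lactone and carries one hydrogen. Across the triple bond, C3 is the end that bears hydrogen and C6 is the end that bears the varied group. The hydroxymethyl member shows the whole change as drawn: `O=c1o[c:7](C(F)(F)F)[cH:1][cH:8][cH:9]1.OC[C:6]#[CH:3]>>O=C1O[C@:7]2(C(F)(F)F)[CH:1]=[CH:8][C@H:9]1[C:6](CO)=[CH:3]2`. The ring acts as the diene and the alkyne as the dienophile. Two bonds form, C9-C6 and C7-C3, and they link the alkyne across the ring, so C7 and C9 become the bridgeheads of a bicyclic lactone. Inside the old ring, C9-C8 drops to a single bond, C1-C7 drops to a single bond, and C8-C1 rises to a double bond, while in the alkyne C3-C6 drops from a triple to a double bond. The ester unit stays in the product as the bridge between C7 and C9.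

Only the group on C6 differs, and it sits directly on a reacting atom. The partners are `[CH:3]#[C:6]CO` with its hydroxymethyl group, `[CH:3]#[C:6]SC` with its methylthio group, `[CH:3]#[C:6]C` with its methyl group and `[CH:3]#[C:6]C(F)(F)F` with its trifluoromethyl group. As drawn they fall into two groups. In the methylthio member, sulfur is the atom bonded to C6, and a methyl group completes the substituent. In the other three members, carbon is the atom bonded to C6, and it carries three hydrogens, two hydrogens and a hydroxyl, or three fluorines. The trifluoromethyl member thus has the same group on C6 as the ring has on C7.

The forecaster reasoned that the lactone and the trifluoromethyl group would pull density out of the ring and lower both of its frontier orbitals. Such an electron-poor diene should pair best with an electron-rich and polarizable dienophile. The forecaster thought that the methylthio group would give exactly that through the sulfur lone pair feeding the triple bond, and it expected that the methylthio member would have the lowest barrier. The trifluoromethyl alkyne was thought to be the opposite case, an electron-poor dienophile that would still be very reactive. Its low-lying empty orbital should couple well with the ring, and the forecaster expected that this member would come second. Methyl and hydroxymethyl should act as weakly donating alkyl groups with scant polarizing power, and the forecaster judged that these two members would have the highest barriers. The hydroxyl of the hydroxymethyl group might reach toward the lactone carbonyl oxygen near C9 and give a weak stabilizing contact. Its inductive pull should also improve the match with the diene slightly, and the forecaster argued that the methyl member would stand highest of all.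

Unless something else is named, an energy here is an electronic energy at ωB97M-V/def2-TZVP on geometries from B3LYP-D3(BJ)/def2-SVP in the gas phase, and a barrier is counted from the separated molecules. Now the barriers themselves. The blind forecast that the barriers would rise in the order the methylthio member, the trifluoromethyl member, the hydroxymethyl member and the methyl member does not hold: in rising order of the barrier in electronic energy above the separated molecules at ωB97M-V/def2-TZVP//B3LYP-D3(BJ)/def2-SVP in the gas phase: the trifluoromethyl member, 19.7 kcal/mol, and the hydroxymethyl member, 20.0 kcal/mol, about the same; the methylthio member, 21.9 kcal/mol, and the methyl member, 22.1 kcal/mol, about the same. The series spans a range of 2.4 kcal/mol between the lowest and the highest value of the barrier in electronic energy above the separated molecules at ωB97M-V/def2-TZVP//B3LYP-D3(BJ)/def2-SVP in the gas phase in the series. Next to it stands a range of 3.7 kcal/mol between the lowest and the highest value of the barrier in electronic energy above the separated molecules at B3LYP-D3(BJ)/def2-SVP in the gas phase in the series.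

How far have the two forming bonds come at the saddle point? By bond order is meant the Wiberg bond order in the IAO basis, at B3LYP-D3(BJ)/def2-SVP. The transition state is early in all four members. On average the two forming bonds stand at 33% of their change in bond order at the transition state of the hydroxymethyl member, and on average the two forming bonds stand at 32% of their change in bond order at the transition state of the methylthio member. On average the two forming bonds stand at 34% of their change in bond order at the transition state of the methyl member, and on average the two forming bonds stand at 31% of their change in bond order at the transition state of the trifluoromethyl member.

Each member has its own pair of distances. C7-C3 at the transition state of the hydroxymethyl member, 2.14 Å, is shorter than C9-C6, 2.34 Å, and C7-C3 at the transition state of the methyl member, 2.11 Å, is shorter than C9-C6, 2.37 Å. C9-C6 at the transition state of the methylthio member, 2.98 Å, is longer than C7-C3, 1.89 Å, and at the transition state of the methylthio member, C7-C3 is further along than C9-C6. Then C9-C6 at the transition state of the trifluoromethyl member, 2.27 Å, and C7-C3, 2.24 Å, are about the same, and C7-C3 and C9-C6 are about equally far along at the transition state of the trifluoromethyl member. How evenly do the two bonds change across the series? In rising order of the synchronicity at the transition state: the methylthio member, 0.41; the methyl member, 0.83, and the hydroxymethyl member, 0.86, about the same; the trifluoromethyl member, 0.97.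

Does the C9-C6 distance at the transition state go along with the barrier? Among the four members, in every pair that differs in both, the lower barrier in electronic energy above the separated molecules at ωB97M-V/def2-TZVP//B3LYP-D3(BJ)/def2-SVP in the gas phase goes with the shorter C9-C6 distance at the transition state; in one further pair the barrier differs though that distance does not. And the C7-C3 distance at the transition state? Among the four members, in every pair that differs in both, the lower barrier in electronic energy above the separated molecules at ωB97M-V/def2-TZVP//B3LYP-D3(BJ)/def2-SVP in the gas phase goes with the longer C7-C3 distance at the transition state; in one further pair the barrier differs though that distance does not.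

Now the reaction energies. In rising order of the reaction energy in electronic energy between the separate, relaxed molecules of the two sides at ωB97M-V/def2-TZVP//B3LYP-D3(BJ)/def2-SVP in the gas phase: the trifluoromethyl member, -47.4 kcal/mol; the methylthio member, -44.8 kcal/mol, and the hydroxymethyl member, -43.9 kcal/mol, about the same; the methyl member, -41.4 kcal/mol. Does the reaction energy go along with the barrier here? Among the four members, in every pair that differs in both, the lower barrier in electronic energy above the separated molecules at ωB97M-V/def2-TZVP//B3LYP-D3(BJ)/def2-SVP in the gas phase goes with the lower reaction energy between the separate, relaxed molecules of the two sides; in one further pair the barrier differs though the reaction energy does not.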